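In `Brc1ccc([CH2:2][CH2:6][O:5][CH:9]=[O:1])cc1>>[OH:1][CH:9]=[O:5].Brc1ccc([CH:2]=[CH2:6])cc1`, the bond H2-O1 has to form, while H2-C2 and C6-O5 have to break. As drawn, from left to right, this step is an ester pyrolysis (syn elimination of an acid from a carboxylic or carbonic ester). On the left stands `[O:1]=[CH:9][O:5][CH2:6][CH2:2]c1ccc(Br)cc1`, para-bromophenethyl formate, in which a two-carbon chain, C2 and C6, joins the benzene ring to the ester oxygen O5. O5 is bonded to the formyl carbon C9, whose carbonyl oxygen is O1. On the right stand two separate molecules: formic acid, `[O:5]=[CH:9][OH:1]`, and para-bromostyrene, `[CH2:6]=[CH:2]c1ccc(Br)cc1`. H2 passes from C2 to O1, which is the hydroxyl oxygen of the acid. O5 is the carbonyl oxygen of the acid: O5-C9 rises to a double bond and C9-O1 drops to a single bond. C2-C6 rises to a double bond, the vinyl group of the styrene. C2 is the benzylic carbon: it carries the para-bromophenyl ring and another hydrogen besides H2. C6 carries two hydrogens, and C9 carries one. At the transition state, H2, C2, C6, O5, C9 and O1 form a ring of six atoms. The comparison is of electronic energies in the gas phase; reaction energies are differences between the separate, relaxed molecules of the two sides; the two levels differ in how the energy is computed, not in the structures: the geometries are those of B3LYP-D3(BJ)/def2-SVP. From B3LYP-D3(BJ)/def2-SVP to B3LYP-D3(BJ)/def2-TZVP this step's reaction energy goes from 17.4 kcal/mol to 12.7 kcal/mol, a shift of -4.7 kcal/mol. For this class (220 counted steps), the shift has a median of -5.3 kcal/mol, eight of ten from -6.3 kcal/mol to -4.7 kcal/mol; this step is among those counted and lies at the upper end of that span. For a further step in this class, the estimate of the reaction energy at B3LYP-D3(BJ)/def2-TZVP is the value at B3LYP-D3(BJ)/def2-SVP less 5.3 kcal/mol, with a margin of 1.0 kcal/mol, that span's farthest reach from its median; the margin is on the shift between the two levels alone, not on how accurate either level is. On this step: 17.4 kcal/mol less 5.3 kcal/mol gives 12.1 kcal/mol; the value computed at B3LYP-D3(BJ)/def2-TZVP is 12.7 kcal/mol; the difference, 0.6 kcal/mol, is inside the margin.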